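`C[CH:8]=[CH2:4].O=[C:1]=[N:2]O`

A methyl group on C8 and a hydroxyl group on N2 are what the drawing puts at the reacting atoms: `C[CH:8]=[CH2:4].O=[C:1]=[N:2]O>>C[CH:8]1[C:1](=O)[N:2](O)[CH2:4]1`. A carbon-carbon bond forms, a carbon-nitrogen bond forms, a carbon-carbon double bond becomes a single bond and a carbon-nitrogen double bond becomes a single bond: this pattern the step shares with the other members of its class, steps that start from two molecules, all from a public data set, all recomputed alike. Membership goes by the changing bonds and by which of them share an atom, not by what else the molecules bear; the largest member has 10 non-hydrogen atoms. One molecule is propene, `[CH2:4]=[CH:8]C`: C8 is the substituted end of its double bond, bearing the methyl group and one hydrogen, and C4 is the methylene end, bearing two hydrogens. The other, `O=[C:1]=[N:2]O`, is an isocyanate whose nitrogen bears the hydroxyl group; C1 stands between N2 and an oxygen, doubly bonded to each. Two bonds form, each joining one molecule to the other. C8-C1 forms between the substituted alkene carbon and the isocyanate carbon, and C4-N2 forms between the methylene end and the nitrogen. C8-C4 drops to a single bond, and N2-C1 drops to a single bond. At the saddle point the reacting atoms C8, C1, N2 and C4 form a ring of four atoms. The product, `C[CH:8]1[CH2:4][N:2](O)[C:1]1=O`, is a lactam with a new four-membered ring, in which C1 bears the carbonyl oxygen, N2 the hydroxyl group and C8 the methyl group, while C4 is a ring methylene. Counted from the separated molecules: electronic energies, gas phase, geometries from B3LYP-D3(BJ)/def2-SVP throughout. -0.9 kcal/mol: by so much this step's barrier moves from M06-2X/def2-TZVP, 21.5 kcal/mol, to ωB97M-V/def2-TZVP, 20.6 kcal/mol. For that change the class's median is -1.0 kcal/mol over 85 steps computed alike; eight of ten lie between -2.0 kcal/mol and -0.4 kcal/mol; this step lies inside that span. For a next step computed alike expect the barrier at ωB97M-V/def2-TZVP within 1.0 kcal/mol of its barrier at M06-2X/def2-TZVP plus the class's median: in the class itself that held for eight of ten or more of the steps. With nothing added this step's barriers at M06-2X/def2-TZVP and at ωB97M-V/def2-TZVP lie 0.9 kcal/mol apart; adding the median gives 20.5 kcal/mol and leaves 0.1 kcal/mol: within the allowance. This step is one of the 85 steps counted.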